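Notes to self on this step. What the forecaster could see: the structures, the bonds that change, the level and the medium. What it could not see: any number from the calculation.

The reaction as drawn: `[NH:3]=[CH2:6].CC(C)[C:5](C)([OH:4])[CH2:7]N>>N[CH2:7][CH2:6][NH2:3].CC(C)[C:5](C)=[O:4]`. Partner A is `CC(C)[C:5](C)([OH:4])[CH2:7]N`, which bears H4, O4, C5 and C7, and partner B is `[CH2:6]=[NH:3]`, which bears N3 and C6.

Reading the drawing, C5 bears O4, a methyl group, an isopropyl group and C7. C7 carries the amino group, and O4 bears H4. In partner B, C6 is the methylene end of the double bond to N3. C7-C6 forms and N3-H4 forms, while C5-C7 breaks and O4-H4 breaks. C5-O4 rises to a double bond, and C6-N3 drops to a single bond. C7 and its amino group pass from C5 to C6, and H4 passes from O4 to N3. The reacting atoms H4, O4, C5, C7, C6 and N3 form a ring of six atoms at the transition state.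

The forecaster pictured a retro-ene type shift through that ring. The forecaster reasoned that two strong sigma bonds stretching at once would demand energy. It argued that a developing carbonyl and an ammonium-like nitrogen would lower the barrier against a purely hydrocarbon case. It reasoned that the proton transfer from oxygen to nitrogen should run ahead of the heavy-atom reorganisation. The forming N3-H4 bond should still be visibly stretched at the saddle point. The breaking C5-C7 bond should be clearly stretched as well. The heavy-atom changes were expected to be partly done, and the transition state should sit centrally between reactant and product.

Now the calculation, and the convention for it: what follows is electronic energy at M06-2X/def2-TZVP on geometries from B3LYP-D3(BJ)/def2-SVP in the gas phase wherever nothing else is named, with each barrier counted from the separated molecules.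

Height of the climb: the barrier in electronic energy above the separated molecules in the gas phase, always with the saddle point and the minima on both sides as optimised at B3LYP-D3(BJ)/def2-SVP, comes to 54.5 kcal/mol at B3LYP-D3(BJ)/def2-SVP, 68.1 kcal/mol at ωB97M-V/def2-TZVP and 66.3 kcal/mol at M06-2X/def2-TZVP. The blind forecast of 33.0 kcal/mol for the barrier in electronic energy above the separated molecules at M06-2X/def2-TZVP//B3LYP-D3(BJ)/def2-SVP in the gas phase was 33.3 kcal/mol too low. For the overall step the calculation has a reaction energy in electronic energy between the separate, relaxed molecules of the two sides at M06-2X/def2-TZVP//B3LYP-D3(BJ)/def2-SVP in the gas phase that comes to -11.3 kcal/mol.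

Next, the saddle point itself. It has a single imaginary frequency of 692i cm-1, and the path runs in one stage. In that mode, O4-H4 makes up 56% of the stretching of the four forming and breaking bonds in the imaginary mode, and N3-H4 makes up 24% of the stretching of the four forming and breaking bonds in the imaginary mode. For the heavy atoms, C5-C7 makes up 14% of the stretching of the four forming and breaking bonds in the imaginary mode, and C7-C6 makes up 7% of the stretching of the four forming and breaking bonds in the imaginary mode.

Lengths, beginning with the proton on oxygen: the optimised path has O4-H4 at 0.98 Å at the reactant end of the path and O4-H4 at 1.38 Å at the transition state. On the nitrogen side, the path runs between N3-H4 at 1.02 Å at the product end of the path and N3-H4 at 1.13 Å at the transition state. The forecast of 1.28 Å for N3-H4 was 0.15 Å too long.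

Over at the breaking carbon-carbon bond, the path has C5-C7 at 1.54 Å at the reactant end of the path and C5-C7 at 2.20 Å at the transition state. The forecast of 2.10 Å for C5-C7 was 0.10 Å too short, which counts as a hit. The new carbon-carbon bond pairs C7-C6 at 2.47 Å with C7-C6 at 1.54 Å at the product end of the path.

A term to fix now: the bond orders are of Wiberg's kind, in the IAO basis and the charges are IAO charges, at B3LYP-D3(BJ)/def2-SVP. Across the two partners, partner B has given up 0.09 e of charge at the transition state, and partner A has taken up 0.09 e of charge at the transition state. On the frontier orbitals of the separate partners, the gap from the HOMO of partner A to the LUMO of partner B at B3LYP-D3(BJ)/def2-SVP, 5.8 eV, is smaller than the gap from the HOMO of partner B to the LUMO of partner A at B3LYP-D3(BJ)/def2-SVP, 8.4 eV.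

For the bond orders themselves, the bond order of N3-H4 at the transition state, 0.62, is larger than that of C7-C6, 0.26, and the bond order of C5-C7 at the transition state, 0.46, is larger than that of O4-H4, 0.27. The remaining two changing bonds carry C5-O4 with a bond order of 1.37 at the transition state and C6-N3 with a bond order of 1.56.

As for how far each bond has come, C7-C6 has covered 27% of the way to its product bond order, and C5-C7 has covered 52% of the way to its product bond order. On the proton's two bonds, N3-H4 has covered 64% of the way to its product bond order, and O4-H4 has covered 66% of the way to its product bond order. O4-H4 and N3-H4 are about equally far along at the transition state. On average the four forming and breaking bonds stand at 52% of their change in bond order at the transition state. The blind forecast that the transition state would be central holds: the saddle point is central.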